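`COC(=O)[C:1]1=[CH:2]C[CH:6]=[CH:7]1.C[CH:9]=[O:3]>>COC(=O)[C:1]1=[CH:7][C@H:6]2C[C@@H:2]1[C@H:9](C)[O:3]2`

`C[C:1]1=[CH:2]C[CH:6]=[CH:7]1.C[CH:9]=[O:3]>>C[C:1]1=[CH:7][C@H:6]2C[C@@H:2]1[C@H:9](C)[O:3]2`

Read from left to right, both reactions drawn here are of one class: each is a hetero-Diels-Alder reaction of a diene with a heterodienophile.

What stays the same in both reactions is the partner and the reacting framework. Each starts from acetaldehyde, in which C9 carries a methyl group and a double bond to O3, and from a substituted cyclopentadiene: a five-membered ring with one double bond between C1 and C2, another between C6 and C7, a single bond joining C1 to C7, and an unlabelled methylene carbon linking C2 to C6. In both the methoxycarbonyl member and the methyl member, two bonds form: C2-C9 and C6-O3. C9-O3 drops to a single bond, C2-C1 and C7-C6 drop to single bonds, and C1-C7 rises to a double bond. No single bond of either reactant breaks. The one group that is changed sits on C1: a methoxycarbonyl group in the methoxycarbonyl member, a methyl group in the methyl member. C1 is an inner carbon of the diene and gains no new partner; it is bonded directly to C2, which gains C9. Each product is a bridged bicycle, with a six-membered ring of C1, C7, C6, O3, C9 and C2 spanned by the methylene carbon. Its remaining carbon-carbon double bond joins C1 and C7, and the changed group stays on C1.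

No lower barrier is named where the two lie within 1.0 kcal/mol; a barrier means, for both members, the height above the separated molecules; all barriers here are electronic energies in the gas phase; the geometries come from B3LYP-D3(BJ)/def2-SVP for both levels. The members are compared by their exo transition states, and the endo ones are left out.

At M06-2X/def2-TZVP the calculation gives 24.1 kcal/mol for the methoxycarbonyl member and 22.2 kcal/mol for the methyl member; the gap is 1.9 kcal/mol, and the lower barrier is the methyl member's.

The methoxycarbonyl member comes to a barrier of 23.3 kcal/mol at ωB97M-V/def2-TZVP, the methyl member to one of 21.4 kcal/mol; the methyl member's is the lower by 1.9 kcal/mol.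

The methoxycarbonyl member's barrier moves by -0.8 kcal/mol from M06-2X/def2-TZVP to ωB97M-V/def2-TZVP, the methyl member's by -0.8 kcal/mol: taken as the methyl member's barrier less the methoxycarbonyl member's, the gap is -1.9 kcal/mol before the change and after, no move to the tenth.

With 527 pairs of 530 reactions of this class counted, a barrier's move has a median size of 0.5 kcal/mol, a gap's move one of 0.2 kcal/mol, and eight of ten gaps move by no more than 0.4 kcal/mol; counted over the 379 pairs whose gap is called at M06-2X/def2-TZVP: the same order at ωB97M-V/def2-TZVP in 361, the other order in none, too close to call in 18; this pair is among those counted.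

If a further pair of this class is in question, take the gap at M06-2X/def2-TZVP as the estimate of the gap at ωB97M-V/def2-TZVP, usually to within 0.4 kcal/mol; a single barrier is another matter: its median move, 0.5 kcal/mol, is at least twice the gap's, 0.2 kcal/mol; these numbers leave aside how near either level comes to the truth.

Worked on this pair: a move of 0.0 kcal/mol, within the 0.4 kcal/mol that eight of ten keep; the methyl member has the lower barrier at M06-2X/def2-TZVP and at ωB97M-V/def2-TZVP alike: the order holds.

How often such an estimate holds was counted on some computed cases of the class; for further cases it may hold less often.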